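In every member the reacting diene is a five-membered carbon ring, and the group that varies sits directly on one of its reacting atoms. In `CO[C:5]1=[CH:7][CH:6]=[CH:3]C1` a methoxy group stands on C5, in `Cl[C:5]1=[CH:7][CH:6]=[CH:3]C1` a chlorine atom, in `CC[C:5]1=[CH:7][CH:6]=[CH:3]C1` an ethyl group and in `C[C:5]1=[CH:7][CH:6]=[CH:3]C1` a methyl group. As drawn, C5 is joined by a double bond to C7, C7 by a single bond to C6, and C6 by a double bond to C3. A ring methylene group links C3 and C5 and closes the five-membered ring. C3, C6 and C7 each bear a hydrogen atom. One partner serves all four members: `[CH2:1]=[C:4](Cl)C=O`, with C1 as a methylene end and C4 bearing a chlorine atom and a formyl group.

Two bonds form, C5-C1 and C3-C4, and the reacting atoms C5, C7, C6, C3, C4 and C1 make a ring of six atoms at the transition state. C7-C6 rises to a double bond. C5-C7 drops to a single bond, C6-C3 drops to a single bond and C1-C4 drops to a single bond. For the methoxy member the change is written `CO[C:5]1=[CH:7][CH:6]=[CH:3]C1.O=C[C:4](Cl)=[CH2:1]>>CO[C@@:5]12C[C@@H:3]([CH:6]=[CH:7]1)[C@:4](Cl)(C=O)[CH2:1]2`, and its bicyclic product is `CO[C@:5]12[CH:7]=[CH:6][C@H:3](C1)[C@:4](Cl)(C=O)[CH2:1]2`. The varied group stays on C5, which bonds to the methylene end of the partner, while C3 bonds to the carbon with the chlorine atom and the formyl group. In each product C5 carries its group and is bonded to C1, C7 and the ring methylene carbon. Two members attach their group through a heteroatom: oxygen in the methoxy member, chlorine in the chloro member. In the ethyl member and the methyl member the atom on C5 is a carbon, and the ethyl group carries one further carbon beyond it.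

What would these differences do to the barrier? The forecaster reasoned that the group on C5 would alter the electron richness of the diene and the room around C5. The forecaster judged that the partner was strongly electron-poor, and it reasoned that anything raising the energy of the diene's occupied π system would speed the reaction. The forecaster argued that methoxy was the strongest donor of the four. It reasoned that the lone pair would still push electron density into the diene, and it expected that the methoxy member would have the lowest barrier. The forecaster reasoned that methyl and ethyl would both be mild donors. The forecaster reasoned that the extra carbon of the ethyl group would need room as C5 bonded to C1, so methyl should sit slightly below ethyl. The forecaster argued that the chloro group would withdraw more electron density through the bond framework than it would donate through its lone pairs, so the chloro member should have the highest barrier.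

How high are the four barriers? Unless something else is named, an energy here is an electronic energy at ωB97M-V/def2-TZVP on geometries from B3LYP-D3(BJ)/def2-SVP in the gas phase, and a barrier is counted from the separated molecules. The blind forecast that the barriers would rise in the order the methoxy member, the methyl member, the ethyl member and the chloro member does not hold: in rising order of the barrier in electronic energy above the separated molecules at ωB97M-V/def2-TZVP//B3LYP-D3(BJ)/def2-SVP in the gas phase: the ethyl member, 10.2 kcal/mol, and the methyl member, 10.3 kcal/mol, about the same; the chloro member, 11.5 kcal/mol, and the methoxy member, 12.1 kcal/mol, about the same. The series has a range of 1.9 kcal/mol between the lowest and the highest value of the barrier in electronic energy above the separated molecules at ωB97M-V/def2-TZVP//B3LYP-D3(BJ)/def2-SVP in the gas phase in the series.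

A second set of barriers stands beside these. That set holds a barrier for the methoxy member of 5.8 kcal/mol in electronic energy above the separated molecules at B3LYP-D3(BJ)/def2-SVP in the gas phase. It also holds a barrier for the chloro member of 4.6 kcal/mol in electronic energy above the separated molecules at B3LYP-D3(BJ)/def2-SVP in the gas phase. Alongside stands a barrier for the ethyl member of 3.6 kcal/mol in electronic energy above the separated molecules at B3LYP-D3(BJ)/def2-SVP in the gas phase. The fourth entry is a barrier for the methyl member of 3.8 kcal/mol in electronic energy above the separated molecules at B3LYP-D3(BJ)/def2-SVP in the gas phase. Across that set the series has a range of 2.2 kcal/mol between the lowest and the highest value of the barrier in electronic energy above the separated molecules at B3LYP-D3(BJ)/def2-SVP in the gas phase in the series.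

The next quantity is the reaction energy. In rising order of the reaction energy in electronic energy between the separate, relaxed molecules of the two sides at ωB97M-V/def2-TZVP//B3LYP-D3(BJ)/def2-SVP in the gas phase: the chloro member, -32.6 kcal/mol, and the ethyl member, -31.7 kcal/mol, and the methyl member, -31.7 kcal/mol, about the same; the methoxy member, -28.6 kcal/mol.

How far have the two new bonds come at the transition state? The bond orders are of Wiberg's kind, in the IAO basis and the charges are IAO charges, at B3LYP-D3(BJ)/def2-SVP. The transition state is early in all four members. Of the two new bonds, C3-C4 is the one to take up now. In rising order of the length of C3-C4 at the transition state: the methoxy member, 2.48 Å; the chloro member, 2.59 Å, and the methyl member, 2.59 Å, and the ethyl member, 2.60 Å, about the same. The partner bond in the pair is C5-C1. The optimised structures have C5-C1 measuring 1.98 Å at the transition state of the methoxy member and C5-C1 measuring 2.01 Å at the transition state of the chloro member. Beside them stand C5-C1 measuring 2.00 Å at the transition state of the ethyl member and C5-C1 measuring 2.01 Å at the transition state of the methyl member. At the transition state of the methoxy member, C3-C4 is less advanced than C5-C1, and at the transition state of the chloro member, C3-C4 is less advanced than C5-C1. The two members with a carbon on C5 complete the comparison: at the transition state of the ethyl member, C5-C1 is further along than C3-C4, and at the transition state of the methyl member, C3-C4 is less advanced than C5-C1.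

The atom that carries the varied group comes next, with its charge. In rising order of the charge on C5 at the transition state: the chloro member, 0.02 e; the ethyl member, 0.05 e, and the methyl member, 0.06 e, about the same; the methoxy member, 0.23 e. Does the barrier go along with the charge on C5?

Among the four members, in two of the four pairs that differ in both, the lower barrier in electronic energy above the separated molecules at ωB97M-V/def2-TZVP//B3LYP-D3(BJ)/def2-SVP in the gas phase goes with the less positive charge on C5 at the transition state, in the other two with the more positive: the two do not go one way together.

C1, C3 and C4 are the other atoms of the two new bonds, and each carries a charge as well. The calculation places -0.27 e on C1 at the transition state of the methoxy member, -0.12 e on C3 and -0.08 e on C4. Next come -0.24 e on C1 at the transition state of the chloro member, -0.11 e on C3 and -0.09 e on C4. The same three atoms hold -0.25 e on C1 at the transition state of the ethyl member, -0.11 e on C3 and -0.09 e on C4. The remaining set is -0.25 e on C1 at the transition state of the methyl member, -0.11 e on C3 and -0.09 e on C4.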